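What number should I quote as the barrier of this step?

Let us begin with the drawing: `o1[cH:6][cH:8][cH:5][cH:4]1.O=C[CH:9]=[CH2:2]>>O=C[C@@H:9]1[C@@H:4]2O[C@@H:6]([CH:8]=[CH:5]2)[CH2:2]1`. In the five-membered ring, the oxygen sits next to C4 and C6. On the other partner, the formyl group sits on C9, and C2 is a bare methylene end. The step drawn here, read from left to right, is a Diels-Alder reaction. Two bonds form, C6-C2 and C4-C9, and the ring oxygen ends up as a one-atom bridge in the bicyclic product. The transition state here is exo, with the formyl group s-cis to the C9-C2 double bond and the reacting atoms in a ring of six atoms.

Before any number, think about what the structures suggest. The forecaster reasoned that the aldehyde group on C9 should draw electron density out of the dienophile and lower the barrier relative to an unactivated alkene. It expected the ring to pay a penalty for losing its delocalized system, and that penalty should raise the barrier. For the overall energy, the forecaster reasoned that two new sigma bonds would be set against a lost pi bond and the lost delocalized ring. It expected the bicyclic skeleton to take back part of the gain.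

Now we need a convention. Energies are given in electronic energy at ωB97M-V/def2-TZVP//B3LYP-D3(BJ)/def2-SVP in the gas phase and a barrier is counted from the separated molecules, unless something else is named. On that convention the step has a 19.4 kcal/mol barrier at ωB97M-V/def2-TZVP//B3LYP-D3(BJ)/def2-SVP in the gas phase, in electronic energy, above the separated molecules. The blind forecast of 18.5 kcal/mol for the barrier in electronic energy above the separated molecules at ωB97M-V/def2-TZVP//B3LYP-D3(BJ)/def2-SVP in the gas phase came out 0.9 kcal/mol too low, which counts as a hit.

That is only the first kind of energy, so let us go through the others in turn. Zero-point energy is the vibrational energy that a molecule keeps even at absolute zero. With that term included, the saddle point stands at a 21.2 kcal/mol barrier at ωB97M-V/def2-TZVP//B3LYP-D3(BJ)/def2-SVP in the gas phase, in electronic energy with zero-point energy, above the separated molecules. Enthalpy gives a 20.3 kcal/mol barrier at ωB97M-V/def2-TZVP//B3LYP-D3(BJ)/def2-SVP in the gas phase, in enthalpy, above the separated molecules. Free energy comes next, and its first form is a 33.5 kcal/mol barrier at ωB97M-V/def2-TZVP//B3LYP-D3(BJ)/def2-SVP in the gas phase, in free energy (harmonic, 1 atm), above the separated molecules. Treating the low modes differently yields a 33.6 kcal/mol barrier at ωB97M-V/def2-TZVP//B3LYP-D3(BJ)/def2-SVP in the gas phase, in free energy (low modes after Grimme, 1 atm), above the separated molecules. Changing the standard state then leaves a 31.7 kcal/mol barrier at ωB97M-V/def2-TZVP//B3LYP-D3(BJ)/def2-SVP in the gas phase, in free energy (low modes after Grimme, 1 M), above the separated molecules. The harmonic treatment at that same standard state yields a 31.6 kcal/mol barrier at ωB97M-V/def2-TZVP//B3LYP-D3(BJ)/def2-SVP in the gas phase, in free energy (harmonic, 1 M), above the separated molecules.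

So far the count began at the separated molecules. The two partners also form a complex at the reactant end of the path, and that minimum is a starting point of its own. That minimum serves as the zero in a 21.1 kcal/mol barrier at ωB97M-V/def2-TZVP//B3LYP-D3(BJ)/def2-SVP in the gas phase, in electronic energy, above the complex of the two partners. Its free-energy partner is a 24.4 kcal/mol barrier at ωB97M-V/def2-TZVP//B3LYP-D3(BJ)/def2-SVP in the gas phase, in free energy (low modes after Grimme, 1 M), above the complex of the two partners.

The gap between the two zeros can also be read at the level used for the geometries. Counted from the complex of the two partners the barrier in electronic energy at B3LYP-D3(BJ)/def2-SVP in the gas phase is 3.3 kcal/mol higher than counted from the separated molecules. Keep basis-set superposition in mind: with a double-zeta basis, partners that sit close use each other's basis functions, so the complex and the saddle point both come out a few kcal/mol too low relative to the separated molecules.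

Finally, where does the step lead? The step shows a -10.1 kcal/mol reaction energy at ωB97M-V/def2-TZVP//B3LYP-D3(BJ)/def2-SVP in the gas phase, in electronic energy, between the minima at the two ends of the path. The geometry calculation gives a -4.0 kcal/mol reaction energy at B3LYP-D3(BJ)/def2-SVP in the gas phase, in electronic energy, between the minima at the two ends of the path. The step also has a -12.2 kcal/mol reaction energy at ωB97M-V/def2-TZVP//B3LYP-D3(BJ)/def2-SVP in the gas phase, in electronic energy, between the separate, relaxed molecules of the two sides. The blind forecast of -11.0 kcal/mol for the reaction energy in electronic energy between the separate, relaxed molecules of the two sides at ωB97M-V/def2-TZVP//B3LYP-D3(BJ)/def2-SVP in the gas phase came out 1.2 kcal/mol too high, which counts as a hit.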